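`O=[C:8]=[CH:3]Cl.C1CC1[CH:5]=[O:4]`

At the sight of the two structures the forecaster pictured a ketene adding across the carbonyl of an aldehyde. The drawn product holds a four-membered ring, with a chlorine on one ring carbon and a cyclopropyl group on another. Two bonds form on the way there, C3-C5 and C8-O4.

What should those two bonds look like at the transition state? The forecaster reasoned that the central ketene carbon C8 would be a hard electrophile. It reasoned that the lone pair of O4 would be the natural nucleophile. The forecaster argued that the chlorine on C3 should make the ketene more electrophilic and that the cyclopropyl group on C5 should raise the nucleophilicity of O4. It expected C8-O4 to be short at the transition state and C3-C5 to be still long there.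

Where on the path should that structure stand? The forecaster inferred that a transition state with one bond advanced and the other still far from formed would sit roughly midway.

And what should the step cost? The forecaster reasoned that an uncatalysed cycloaddition of this kind would be slow. It argued that bringing two molecules together should add an entropic penalty to the free energy barrier. It guessed a number for the barrier on those two grounds.

Which molecule brings which atoms to the ring? Partner A is `O=[C:8]=[CH:3]Cl`, which bears C3 and C8, and partner B is `[O:4]=[CH:5]C1CC1`, which bears O4 and C5.

What do the forming bonds measure at the saddle point? The optimised structure has C8-O4 at 1.61 Å at the transition state. The forecast of 1.88 Å for C8-O4 is 0.27 Å longer than the calculated value. For the carbon-carbon bond the calculation has C3-C5 at 2.45 Å. The forecast of 2.30 Å for C3-C5 is 0.15 Å shorter than the calculated value and counts as a hit. The path ends in the closed ring with C8-O4 at 1.36 Å at the product end of the path and C3-C5 at 1.54 Å.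

Distances are one measure of a bond, and there is a second. By bond order is meant the Wiberg bond order in the IAO basis, by charge the IAO charge, at B3LYP-D3(BJ)/def2-SVP. For the two forming bonds, the bond order of C3-C5 at the transition state, 0.26, is smaller than that of C8-O4, 0.60. C3-C8 and C5-O4, drawn as double bonds in the partners, each drops to a single bond in the ring. The computed saddle point carries a bond order of 1.34 for C3-C8 at the transition state and a bond order of 1.37 for C5-O4. Measured against the ring, C8-O4 has covered 55% of the way to its product bond order, and C3-C5 has covered 27% of the way to its product bond order. On average the two forming bonds stand at 41% of their change in bond order, and the structure has a synchronicity of 0.65 at the transition state.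

What shape does the path have, and where does the saddle point stand on it? Along the path the bonds change in one stage. As to its place, the blind forecast that the transition state would be central holds: the transition state is central.

Has charge crossed between the two molecules at that point? Partner B has given up 0.16 e of charge at the transition state, and partner A has taken up 0.16 e of charge at the transition state. On partner B the oxygen appears as O4 with a charge of -0.39 e at the reactant end of the path, set beside O4 with a charge of -0.32 e at the transition state. Its carbon partner appears as C5 with a charge of 0.27 e at the reactant end of the path, set beside C5 with a charge of 0.21 e at the transition state.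

Which pair of frontier orbitals lies closer together? Partner A brings the HOMO of partner A at -6.6 eV at B3LYP-D3(BJ)/def2-SVP and the LUMO of partner A at -2.2 eV at B3LYP-D3(BJ)/def2-SVP. Partner B brings the HOMO of partner B at -7.0 eV at B3LYP-D3(BJ)/def2-SVP and the LUMO of partner B at -0.7 eV at B3LYP-D3(BJ)/def2-SVP. Across the two molecules, the gap from the HOMO of partner A to the LUMO of partner B at B3LYP-D3(BJ)/def2-SVP, 5.9 eV, is larger than the gap from the HOMO of partner B to the LUMO of partner A at B3LYP-D3(BJ)/def2-SVP, 4.8 eV.

What remains is the energy of the step, and unless something else is named, an energy here is a free energy (low modes after Grimme, 1 atm) at ωB97M-V/def2-TZVP on geometries from B3LYP-D3(BJ)/def2-SVP in the gas phase, and a barrier is counted from the separated molecules.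

What does it cost to bend the two molecules into their shapes at the saddle point? For that reshaping, the electronic distortion energy of partner B at B3LYP-D3(BJ)/def2-SVP in the gas phase, 6.5 kcal/mol, is smaller than that of partner A, 23.8 kcal/mol. Against this cost stands an electronic interaction energy of -18.7 kcal/mol between the two distorted partners at the transition state at B3LYP-D3(BJ)/def2-SVP in the gas phase.

How do the two ends of the step compare? Between them the calculation places a reaction energy of -17.8 kcal/mol in free energy (low modes after Grimme, 1 atm) between the separate, relaxed molecules of the two sides at ωB97M-V/def2-TZVP//B3LYP-D3(BJ)/def2-SVP in the gas phase.

How high is the pass between them? Electronic energy alone gives a barrier in electronic energy above the separated molecules at B3LYP-D3(BJ)/def2-SVP in the gas phase that comes to 11.5 kcal/mol. With the free energy the step comes to a barrier in free energy (low modes after Grimme, 1 atm) above the separated molecules at ωB97M-V/def2-TZVP//B3LYP-D3(BJ)/def2-SVP in the gas phase that comes to 30.5 kcal/mol. The blind forecast of 30.0 kcal/mol for the barrier in free energy (low modes after Grimme, 1 atm) above the separated molecules at ωB97M-V/def2-TZVP//B3LYP-D3(BJ)/def2-SVP in the gas phase lies 0.5 kcal/mol under the calculated value and counts as a hit.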